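The forecaster saw the two structures, the bonds that change, the level, the medium and what was asked, and it saw no number of the calculation. The reaction as drawn runs `COc1ccccc1C[S:4]C.N#C[CH2:8][Br:6]>>COc1ccccc1C[S@@+:4](C)[CH2:8]C#N.[Br-:6]`. As drawn, from left to right, this step is a bimolecular alkylation of a sulfide by an alkyl halide to a sulfonium salt. Partner A is `COc1ccccc1C[S:4]C`, which bears S4, and partner B is `N#C[CH2:8][Br:6]`, which bears Br6 and C8. In partner A, S4 is bonded to a methyl group and to a benzylic methylene, and the ring carries a methoxy group on the carbon next to that methylene. In partner B, C8 is a methylene carbon that carries Br6 and the cyano group. S4-C8 forms and C8-Br6 breaks, S4 ends with a formal positive charge, and Br6 leaves as bromide.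

The forecaster reasoned that the cyano group beside C8 should lower the barrier, since its pi system would spread the negative charge building at that carbon. The forecaster judged bromide a good leaving group. The forecaster thought the sulfur of a dialkyl sulfide a competent nucleophile of no great power. The forecaster expected the methoxybenzyl arm to exert only a mild influence on S4. A polar medium should stabilise the charge separation along the path. From these considerations the forecaster inferred one figure for the barrier above the encounter complex. The forecaster reasoned that the size of sulfur would leave both changing bonds long at the transition state. The forecaster assumed that formation of S4-C8 and cleavage of C8-Br6 would be balanced in progress, and it concluded that the transition state would be central.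

Turning to the computed path, the path has a single stage. The bond being made ends at S4-C8 measuring 1.84 Å at the product end of the path. Next comes S4-C8 measuring 2.47 Å at the transition state. The forecast of 2.35 Å for S4-C8 was 0.12 Å too short, which counts as a hit. The path opens with C8-Br6 measuring 1.98 Å at the reactant end of the path. The saddle point then shows C8-Br6 measuring 2.52 Å at the transition state. The forecast of 2.45 Å for C8-Br6 was 0.07 Å too short, which counts as a hit. The geometry around C8 has an angle S4-C8-Br6 of 170° at the transition state.

The next question concerns how far each bond has changed, and by bond order is meant the Wiberg bond order in the IAO basis, by charge the IAO charge, at B3LYP-D3(BJ)/ma-def2-SVP (with p functions on hydrogen). The optimised structure has an S4-C8 bond order of 0.39 at the transition state and a C8-Br6 bond order of 0.43. S4-C8 has covered 41% of the way to its product bond order, and C8-Br6 has covered 56% of the way to its product bond order. The two forming and breaking bonds have made 49% of their change in bond order on average, with a synchronicity of 0.85 at the transition state. As to the position of the saddle point along the path, the blind forecast that the transition state would be central holds: this is a central transition state.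

Charge can be followed on the two heteroatoms. On sulfur it runs from 0.04 e on S4 at the reactant end of the path to 0.33 e on S4 at the transition state. On bromine it runs from -0.04 e on Br6 at the reactant end of the path to -0.56 e on Br6 at the transition state. Between the molecules, partner A has given up 0.44 e of charge at the transition state, and partner B has taken up 0.44 e of charge at the transition state. The frontier orbitals of the separate partners are the next thing to compare. The gap from the HOMO of partner B to the LUMO of partner A at B3LYP-D3(BJ)/ma-def2-SVP (with p functions on hydrogen), 7.6 eV, is larger than the gap from the HOMO of partner A to the LUMO of partner B at B3LYP-D3(BJ)/ma-def2-SVP (with p functions on hydrogen), 4.4 eV.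

That leaves the energies, and the level is ωB97M-V/def2-TZVP//B3LYP-D3(BJ)/ma-def2-SVP (with p functions on hydrogen) in a conductor-like polarizable continuum model of acetonitrile and the energies are given in enthalpy, unless something else is named; a barrier is counted from the complex of the two partners; the geometries were optimised in that medium too. The electronic distortion energy of partner A at B3LYP-D3(BJ)/ma-def2-SVP (with p functions on hydrogen) in a conductor-like polarizable continuum model of acetonitrile, 0.7 kcal/mol, is smaller than that of partner B, 25.9 kcal/mol. The computed contact between the partners brings an electronic interaction energy of -19.8 kcal/mol between the two distorted partners at the transition state at B3LYP-D3(BJ)/ma-def2-SVP (with p functions on hydrogen) in a conductor-like polarizable continuum model of acetonitrile. The step as a whole comes with a reaction energy in enthalpy between the minima at the two ends of the path at ωB97M-V/def2-TZVP//B3LYP-D3(BJ)/ma-def2-SVP (with p functions on hydrogen) in a conductor-like polarizable continuum model of acetonitrile that comes to -3.2 kcal/mol. The calculation gives a barrier in electronic energy above the separated molecules at B3LYP-D3(BJ)/ma-def2-SVP (with p functions on hydrogen) in a conductor-like polarizable continuum model of acetonitrile that comes to 6.7 kcal/mol. The climb at the centre of this case is a barrier in enthalpy above the complex of the two partners at ωB97M-V/def2-TZVP//B3LYP-D3(BJ)/ma-def2-SVP (with p functions on hydrogen) in a conductor-like polarizable continuum model of acetonitrile that comes to 21.6 kcal/mol. The blind forecast of 21.0 kcal/mol for the barrier in enthalpy above the complex of the two partners at ωB97M-V/def2-TZVP//B3LYP-D3(BJ)/ma-def2-SVP (with p functions on hydrogen) in a conductor-like polarizable continuum model of acetonitrile was 0.6 kcal/mol too low, which counts as a hit.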